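For the step `C[C:6](=O)[C@@H:1](N)[CH2:7][C:4](N)=O>>N[CH:1]=[CH2:7].C[C:6](=O)[C:4](N)=O`, which bonds change, what is its barrier in two kinds of calculation, and where does this step stand in its class? By its class are meant the steps of two public data sets, computed anew, that share its pattern of bonds formed, broken and changed in order between the same elements.

The bonds to be made and broken are these: C4-C6 forms, C1-C6 and C7-C4 break, and C1-C7 rises to a double bond. All four reacting atoms are carbon. The reactant is an open chain of five carbon atoms: a methyl group, the ketone carbon C6, C1, the methylene carbon C7 and the amide carbon C4. C1 is a stereocentre; besides its bonds to C6 and C7 it bears an amino group and one hydrogen. C6 bears the ketone oxygen and the methyl group. C7 bears two hydrogens. C4 bears the amide oxygen and the amino group of a primary amide. In the reactant C6 and C4 are linked only through C1 and C7. No hydrogen changes its atom in this step. At the saddle point the reacting atoms C1, C7, C4 and C6 form a ring of four atoms.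

One molecule becomes two. C1 and C7 leave as aminoethene, joined by the new double bond, with C1 no longer a stereocentre and C7 now a methylene end. C6 and C4 remain in an alpha-keto amide, where the new bond C4-C6 joins the ketone carbon directly to the amide carbon.

Both barriers are electronic energies in the gas phase, counted from the minimum at the reactant end of the path, on geometries from B3LYP-D3(BJ)/def2-SVP. This step's barrier reads 79.1 kcal/mol at B3LYP/def2-SVP and 78.1 kcal/mol at B3LYP-D3(BJ)/def2-SVP, a move by -1.0 kcal/mol. Over 413 steps of the class, computed alike, that change has a median of -0.5 kcal/mol; its middle eight tenths run from -1.3 kcal/mol to +0.1 kcal/mol: this step lies inside that span. Between B3LYP/def2-SVP and B3LYP-D3(BJ)/def2-SVP the class's median move is small, -0.5 kcal/mol: on a next step of this class computed alike it is the allowance that counts: 0.8 kcal/mol around the barrier at B3LYP/def2-SVP with the median added, as in eight of ten or more of these steps. This step's own sum, 78.6 kcal/mol, misses its barrier at B3LYP-D3(BJ)/def2-SVP by 0.5 kcal/mol: within the allowance; with nothing added the two barriers lie 1.0 kcal/mol apart; this step is one of the 413 steps counted.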